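On seeing `O[C:3](O)=[O:5].C[C:9](C)=[CH2:2]>>C[C:9]1(C)[C:3](O)(O)[O:5][CH2:2]1`, the forecaster pictured a carbonyl double bond adding across an alkene. Partner A is `[CH2:2]=[C:9](C)C`, which bears C2 and C9, and partner B is `[O:5]=[C:3](O)O`, which bears C3 and O5. The drawing can be read atom by atom. C9 is the alkene carbon with two methyl groups, and C2 is the methylene end of that double bond. C3 carries two hydroxyl groups and a double bond to O5. Across the arrow, C9-C3 and C2-O5 form, and the atoms C9, C3, O5 and C2 make a four-membered ring. C9-C2 drops to a single bond, and C3-O5 drops to a single bond as well. The methyl groups stay on C9, and the hydroxyl groups stay on C3.

The forecaster reasoned that a four-centre closure of this kind got no help from orbital symmetry. A climb of this sort should cost more than a nucleophilic addition would. The forecaster argued that any positive or radical character on the alkene would be best parked on C9, with its two methyl groups. That should happen if the unsubstituted C2 engaged O5 first. The forecaster reasoned that the two hydroxyl groups on C3 would push electron density onto O5 and make that oxygen the more willing atom. C3 would then close on C9 further along the path. The C2-O5 distance should be noticeably shorter than the C9-C3 distance at the transition state. The forecaster thought that the methyl groups on C9 meeting the hydroxyl groups on C3 would stretch C9-C3 further. The forecaster judged the ring closure only modestly exothermic, so the transition state should be central, midway between complex and product.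

Now for the calculation: what follows is electronic energy at M06-2X/def2-TZVP on geometries from B3LYP-D3(BJ)/def2-SVP in the gas phase wherever nothing else is named, with each barrier counted from the complex of the two partners. Along the way from complex to ring, the path has a single stage. The closure comes with a 13.2 kcal/mol reaction energy in electronic energy between the minima at the two ends of the path at M06-2X/def2-TZVP//B3LYP-D3(BJ)/def2-SVP in the gas phase. At this level the ring lies above the complex, so the forecaster's guess of a modestly exothermic closure does not hold. How high is the pass between those two ends? The barrier in electronic energy above the complex of the two partners in the gas phase, always with the saddle point and the minima on both sides as optimised at B3LYP-D3(BJ)/def2-SVP, comes to 66.7 kcal/mol at B3LYP-D3(BJ)/def2-SVP, 67.4 kcal/mol at ωB97M-V/def2-TZVP and 69.0 kcal/mol at M06-2X/def2-TZVP. The blind forecast of 46.0 kcal/mol for the barrier in electronic energy above the complex of the two partners at M06-2X/def2-TZVP//B3LYP-D3(BJ)/def2-SVP in the gas phase came out 23.0 kcal/mol too low.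

Next comes the geometry at the top of the pass. Take the carbon-carbon bond of the new ring. The optimised structure shows C9-C3 measuring 2.02 Å at the transition state, with C9-C3 measuring 1.56 Å at the product end of the path. The blind forecast of 2.25 Å for C9-C3 at the transition state came out 0.23 Å too long. Then the carbon-oxygen bond of the new ring. The same structure has C2-O5 measuring 1.95 Å, with C2-O5 measuring 1.44 Å at the product end of the path. The blind forecast of 1.95 Å for C2-O5 at the transition state came out exactly right, which counts as a hit.

What does it cost to bend the two molecules into that shape? The electronic distortion energy of partner B at B3LYP-D3(BJ)/def2-SVP in the gas phase, 28.2 kcal/mol, is larger than that of partner A, 12.3 kcal/mol. Beside these two costs stands an electronic interaction energy of 22.8 kcal/mol between the two distorted partners at the transition state at B3LYP-D3(BJ)/def2-SVP in the gas phase.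

Where do the frontier orbitals lie? The calculation puts the HOMO of partner A at -6.7 eV at B3LYP-D3(BJ)/def2-SVP and the LUMO of partner B at 0.8 eV at B3LYP-D3(BJ)/def2-SVP. On the other pairing it has the HOMO of partner B at -8.2 eV at B3LYP-D3(BJ)/def2-SVP and the LUMO of partner A at 0.5 eV at B3LYP-D3(BJ)/def2-SVP. The gap from the HOMO of partner B to the LUMO of partner A at B3LYP-D3(BJ)/def2-SVP, 8.7 eV, is larger than the gap from the HOMO of partner A to the LUMO of partner B at B3LYP-D3(BJ)/def2-SVP, 7.5 eV.

A note before the charges: bond orders are Wiberg bond orders in the IAO basis and charges are IAO charges, at B3LYP-D3(BJ)/def2-SVP. Which way does electron density travel on the climb? Partner A has given up 0.13 e of charge at the transition state, and partner B has taken up 0.13 e of charge at the transition state. The methylene end C2 shows a charge of -0.31 e on C2 at the reactant end of the path, then a charge of -0.04 e on C2 at the transition state. The oxygen O5 shows a charge of -0.47 e on O5 at the reactant end of the path, then a charge of -0.58 e on O5 at the transition state.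

How far have the bonds come at the top of the pass? The two new bonds stand at a C9-C3 bond order of 0.38 and a C2-O5 bond order of 0.35. The two drawn double bonds stand at a C9-C2 bond order of 1.26 and a C3-O5 bond order of 1.22. C9-C3 has covered 42% of the way to its product bond order, and C2-O5 has covered 37% of the way to its product bond order. The structure has a synchronicity of 0.94 at the transition state. The two forming bonds have made 40% of their change in bond order on average at the transition state. The blind forecast that the transition state would be central does not hold: the saddle point is early.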